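`Br[C:3]([CH:8]=[CH2:1])=[CH2:4].O=C1CC[CH:9]=[C:5]1Br`

Both reactions use the same ring partner, `O=C1CC[CH:9]=[C:5]1Br`, a five-membered ketone whose carbon-carbon double bond runs from C9 to C5, with a bromine on C5. Both also follow the same plan. The two ends of a diene, C1 and C4, attach to that double bond, C1-C9 and C4-C5 are the two new bonds, and the reacting atoms form a ring of six atoms on an endo path.

One group differs. The diene `[CH2:1]=[CH:8][C:3](=[CH2:4])Br` carries bromine on C3, and the diene `[CH2:1]=[CH:8][C:3](=[CH2:4])F` carries fluorine on that same carbon. C3 takes on no new bond of its own. It sits right beside C4, which does, and C8 stands between C3 and C1.

That leaves a few plain questions for a chemist planning this reaction. How high is the barrier with each halogen? What happens to each new bond at the transition state? Does C4, the neighbour of the halogen, look different from one member to the other?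

For the energies, the level is ωB97M-V/def2-TZVP//B3LYP-D3(BJ)/def2-SVP in the gas phase and the energies are given in electronic energy, unless something else is named; a barrier is counted from the separated molecules. In the calculation, from the fluoro member to the bromo member the barrier in electronic energy above the separated molecules at ωB97M-V/def2-TZVP//B3LYP-D3(BJ)/def2-SVP in the gas phase goes down by 1.3 kcal/mol, from 20.8 kcal/mol to 19.5 kcal/mol.

Now the transition states, where charges are IAO charges and bond orders are Wiberg bond orders in the IAO basis, at B3LYP-D3(BJ)/def2-SVP. The halogen stands beside C4. The bond to look at now is C4-C5. C4-C5 at the transition state of the fluoro member, 2.51 Å, is longer than that bond at the transition state of the bromo member, 2.47 Å.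

Then comes the other new bond, at the opposite end of the diene. C1-C9 at the transition state of the bromo member, 2.06 Å, is longer than that bond at the transition state of the fluoro member, 2.02 Å.

Which of the two new bonds has come further in each member? At the transition state of the bromo member, C1-C9 is further along than C4-C5, and at the transition state of the fluoro member, C1-C9 is further along than C4-C5. As for the place of the saddle point on the path, the transition state is early in both members.

Where does the step end? Each product has a new six-membered ring, with the halogen still on C3 and a double bond between C3 and C8. As computed, the reaction energy in electronic energy between the separate, relaxed molecules of the two sides at ωB97M-V/def2-TZVP//B3LYP-D3(BJ)/def2-SVP in the gas phase for the fluoro member, -44.0 kcal/mol, is higher than that for the bromo member, -45.2 kcal/mol.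

For a second reading of the barrier from the calculation, the barrier in electronic energy above the separated molecules at B3LYP-D3(BJ)/def2-SVP in the gas phase for the fluoro member, 13.3 kcal/mol, is higher than that for the bromo member, 12.0 kcal/mol.

Last come the charges on the reacting carbons. The two members are about the same in the charge on C1, the charge on C9 and the charge on C5, all at the transition state. At C4, the carbon beside the halogen, the charge on C4 at the transition state of the bromo member, -0.25 e, is more positive than that at the transition state of the fluoro member, -0.29 e.

Does the charge on C4 go along with the barrier in this pair?

In this pair the lower barrier in electronic energy above the separated molecules at ωB97M-V/def2-TZVP//B3LYP-D3(BJ)/def2-SVP in the gas phase goes with the less negative charge on C4 at the transition state.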